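`O=c1o[cH:6][cH:4][cH:1][c:8]1F.CS[C:7]#[CH:2]`

How high is the barrier when the group on C8 is varied across five members of one cycloaddition, and which other quantity changes from member to member along with it?

In `O=c1o[cH:6][cH:4][cH:1][c:8]1F.CS[C:7]#[CH:2]>>CS[C:7]1=[CH:2][C@:8]2(F)C(=O)O[C@H:6]1[CH:4]=[CH:1]2`, the fluoro member as drawn, two bonds form: C8-C2 and C6-C7. No bond breaks. C8-C1 drops to a single bond, C4-C6 drops to a single bond, and C1-C4 rises to a double bond. The alkyne `[CH:2]#[C:7]SC` has a triple bond between C2 and C7, and the product `CS[C:7]1=[CH:2][C@@:8]2(F)[CH:1]=[CH:4][C@@H:6]1OC2=O` has a double bond there. The ring atoms C8, C1, C4 and C6 form a chain, and the two ends of that chain, C8 and C6, are the atoms that take up the new bonds from C2 and C7. In the product, C8 and C6 are linked through the carbonyl carbon and the ring oxygen, through C1 and C4, and through C2 and C7. C6 carries hydrogen and is bonded to the ring oxygen, while C8 is bonded to the carbonyl carbon. On the alkyne, C2 carries hydrogen and C7 carries the sulfur with its methyl group. This alkyne is the same in all five members.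

What differs is the group on C8 alone. The fluoro member starts from `O=c1o[cH:6][cH:4][cH:1][c:8]1F`, the methyl member from `C[c:8]1[cH:1][cH:4][cH:6]oc1=O`, the methoxy member from `CO[c:8]1[cH:1][cH:4][cH:6]oc1=O`, the trifluoromethyl member from `O=c1o[cH:6][cH:4][cH:1][c:8]1C(F)(F)F` and the chloro member from `O=c1o[cH:6][cH:4][cH:1][c:8]1Cl`. The varied group thus stands directly on a reacting atom, and C6, at the other new bond, carries its hydrogen in every member. As drawn, the members fall into three groups by the atom bonded to C8: a halogen in the fluoro and chloro members, carbon in the methyl and trifluoromethyl members, oxygen in the methoxy member. In each product, C8 keeps that group and is also bonded to the carbonyl carbon, C1 and C2.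

Three things are open. How high is the barrier for each group? Do the reaction energy and the lengths of the new bonds change from member to member? How far has each new bond come at the transition state?

For the energies, the level is ωB97M-V/def2-TZVP//B3LYP-D3(BJ)/def2-SVP in the gas phase and the energies are given in electronic energy, unless something else is named; a barrier is counted from the separated molecules. Set side by side, the barrier in electronic energy above the separated molecules at ωB97M-V/def2-TZVP//B3LYP-D3(BJ)/def2-SVP in the gas phase for the fluoro member, 18.7 kcal/mol, is lower than that for the methyl member, 20.4 kcal/mol. For the oxygen-bound group and the trifluoromethyl group, the barrier in electronic energy above the separated molecules at ωB97M-V/def2-TZVP//B3LYP-D3(BJ)/def2-SVP in the gas phase for the methoxy member, 20.1 kcal/mol, and that for the trifluoromethyl member, 19.8 kcal/mol, are about the same. With chlorine on C8, the calculation arrives at a 19.4 kcal/mol barrier in electronic energy above the separated molecules at ωB97M-V/def2-TZVP//B3LYP-D3(BJ)/def2-SVP in the gas phase for the chloro member. Between all of them lies a range of 1.7 kcal/mol between the lowest and the highest value of the barrier in electronic energy above the separated molecules at ωB97M-V/def2-TZVP//B3LYP-D3(BJ)/def2-SVP in the gas phase in the series. Beside it stands a range of 1.8 kcal/mol between the lowest and the highest value of the barrier in electronic energy above the separated molecules at B3LYP-D3(BJ)/def2-SVP in the gas phase in the series.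

Which other quantity changes with the group? Start with the energy of the whole reaction, from the two separate molecules to the product. With fluorine on C8, the product comes with a reaction energy of -42.8 kcal/mol in electronic energy between the separate, relaxed molecules of the two sides at ωB97M-V/def2-TZVP//B3LYP-D3(BJ)/def2-SVP in the gas phase for the fluoro member. A methyl group there goes with a reaction energy of -40.3 kcal/mol in electronic energy between the separate, relaxed molecules of the two sides at ωB97M-V/def2-TZVP//B3LYP-D3(BJ)/def2-SVP in the gas phase for the methyl member. The methoxy group brings a reaction energy of -39.4 kcal/mol in electronic energy between the separate, relaxed molecules of the two sides at ωB97M-V/def2-TZVP//B3LYP-D3(BJ)/def2-SVP in the gas phase for the methoxy member. The trifluoromethyl group brings a reaction energy of -42.7 kcal/mol in electronic energy between the separate, relaxed molecules of the two sides at ωB97M-V/def2-TZVP//B3LYP-D3(BJ)/def2-SVP in the gas phase for the trifluoromethyl member. Chlorine on C8 goes with a reaction energy of -41.0 kcal/mol in electronic energy between the separate, relaxed molecules of the two sides at ωB97M-V/def2-TZVP//B3LYP-D3(BJ)/def2-SVP in the gas phase for the chloro member.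

Now the geometry at the saddle point. How long is C8-C2, the new bond at the atom that carries the varied group? In rising order of the length of C8-C2 at the transition state: the fluoro member, 2.18 Å; the methyl member, 2.22 Å, and the chloro member, 2.23 Å, and the trifluoromethyl member, 2.24 Å, about the same; the methoxy member, 2.28 Å. And how does C6-C7, the new bond at the atom with the hydrogen, stand beside it in each member? Pair by pair, C8-C2 at the transition state of the fluoro member, 2.18 Å, is shorter than C6-C7, 2.27 Å, whereas C8-C2 at the transition state of the methoxy member, 2.28 Å, is longer than C6-C7, 2.19 Å. For the two bonds in the other members, C8-C2 at the transition state of the methyl member, 2.22 Å, and C6-C7, 2.24 Å, are about the same, and C8-C2 at the transition state of the chloro member, 2.23 Å, and C6-C7, 2.21 Å, are about the same. Then comes the remaining pair, where C8-C2 at the transition state of the trifluoromethyl member, 2.24 Å, and C6-C7, 2.22 Å, are about the same.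

Distance is one measure of a new bond, and bond order is another. By bond order is meant the Wiberg bond order in the IAO basis, at B3LYP-D3(BJ)/def2-SVP. Where on the path does the saddle point stand? In the calculation, the transition state is early in all five members. Which of the two new bonds has come further in each member? On this measure, C8-C2 stands at 33% of its change in bond order at the transition state of the fluoro member, and C6-C7 stands at 32% of its change in bond order. For the oxygen-bound group, C8-C2 stands at 29% of its change in bond order at the transition state of the methoxy member, and C6-C7 stands at 35% of its change in bond order. Turning to the methyl group, C8-C2 stands at 34% of its change in bond order at the transition state of the methyl member, and C6-C7 stands at 32% of its change in bond order. C8-C2 and C6-C7 are about equally far along at the transition state of the methyl member. For the members still open, at the transition state of the chloro member, C6-C7 and C8-C2 are about equally far along, and at the transition state of the trifluoromethyl member, C6-C7 and C8-C2 are about equally far along.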